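The forecaster pictured a small linear dipole meeting a simple alkyne, so we should draw both on the board. Here is the step as drawn: `[CH:3]#[N+:8][NH-:6].CC(C)C[C:5]#[CH:1]>>CC(C)C[c:5]1[nH:6][n:8][cH:3][cH:1]1`. As drawn, from left to right, this step is a 1,3-dipolar cycloaddition of a nitrile imine to an alkyne. Partner A is `[CH:3]#[N+:8][NH-:6]`, which bears C3, N6 and N8, and partner B is `[CH:1]#[C:5]CC(C)C`, which bears C1 and C5.

In partner A the chain runs from C3 through N8 to N6, with a triple bond between C3 and N8, a formal positive charge on N8 and a formal negative charge on N6. In partner B the triple bond joins C1, which carries a hydrogen, to C5, which carries the isobutyl group. Two new bonds form, C3-C1 and N6-C5. The product is a ring of five atoms, with the isobutyl group on C5 right beside N6, which keeps its hydrogen.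

What should somebody expect who has only these drawings? The forecaster judged this dipole to be among the more reactive ones. It reasoned that the frontier orbitals of the dipole should lie close to those of a simple alkyne, and that the intrinsic barrier should be low. The alkyl group should raise the filled orbital of the alkyne slightly, and that would suit the electrophilic carbon end of the dipole. The forecaster argued, mistakenly, that this orientation should still be the less favoured one, with the dipole carbon going to the unsubstituted alkyne carbon and the nitrogen end going to the substituted carbon; it is in fact the one that nitrile imines usually favour with terminal alkyl alkynes. On the forecaster's premise, the barrier would sit somewhat above the least this dipole could need. For the lengths, the forecaster reasoned that the carbon end should interact more strongly, which would make C3-C1 the shorter forming bond. N6-C5 should stay longer, held back by the neighbouring alkyl group and by the weaker interaction of the nitrogen end. The forecaster inferred an early transition state from a low barrier, a strongly exothermic ring closure and two forming bonds that would still be long.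

Now to the calculation. Unless something else is named, barriers are counted from the separated molecules and given in electronic energy, in the gas phase, at ωB97M-V/def2-TZVP//B3LYP-D3(BJ)/def2-SVP. The whole conversion of the two partners into the ring carries a reaction energy of -111.0 kcal/mol in electronic energy between the separate, relaxed molecules of the two sides at ωB97M-V/def2-TZVP//B3LYP-D3(BJ)/def2-SVP in the gas phase. How high is the climb on the way there? With the saddle point and the minima on both sides kept as optimised at B3LYP-D3(BJ)/def2-SVP, the barrier in electronic energy above the separated molecules in the gas phase comes to 6.7 kcal/mol at B3LYP-D3(BJ)/def2-SVP, 5.3 kcal/mol at B3LYP-D3(BJ)/6-31G(d), 9.4 kcal/mol at ωB97X-D/def2-SVP, 11.4 kcal/mol at ωB97X-D/def2-TZVP and 9.7 kcal/mol at ωB97M-V/def2-TZVP. The blind forecast of 12.0 kcal/mol for the barrier in electronic energy above the separated molecules at ωB97M-V/def2-TZVP//B3LYP-D3(BJ)/def2-SVP in the gas phase turned out 2.3 kcal/mol too high. The path runs in one stage.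

What does the transition state cost each partner? The electronic distortion energy of partner B at B3LYP-D3(BJ)/def2-SVP in the gas phase, 5.3 kcal/mol, is smaller than that of partner A, 10.4 kcal/mol. Set against these stands an electronic interaction energy of -9.1 kcal/mol between the two distorted partners at the transition state at B3LYP-D3(BJ)/def2-SVP in the gas phase. The frontier orbitals of the two partners come next. The gap from the HOMO of partner A to the LUMO of partner B at B3LYP-D3(BJ)/def2-SVP, 7.6 eV, is larger than the gap from the HOMO of partner B to the LUMO of partner A at B3LYP-D3(BJ)/def2-SVP, 6.6 eV.

Now the geometry. Start from the product, with C3-C1 measuring 1.42 Å at the product end of the path and N6-C5 measuring 1.36 Å. Back at the transition state, the optimised structure has C3-C1 measuring 2.29 Å at the transition state. The forecast of 2.25 Å for C3-C1 turned out 0.04 Å too short, which counts as a hit. For the other forming bond, the same structure shows N6-C5 measuring 2.48 Å. The forecast of 2.45 Å for N6-C5 turned out 0.03 Å too short, which counts as a hit.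

What about the electrons in these bonds? By bond order is meant the Wiberg bond order in the IAO basis, by charge the IAO charge, at B3LYP-D3(BJ)/def2-SVP. On that count the structure has a C3-C1 bond order of 0.25 at the transition state and an N6-C5 bond order of 0.18. The bonds that the two partners bring along stand at an N8-N6 bond order of 1.50, a C3-N8 bond order of 2.12 and a C1-C5 bond order of 2.63. C3-C1 stands at 18% of its change in bond order, and N6-C5 stands at 14% of its change in bond order. How far along is the step as a whole? The two forming bonds have made 16% of their change in bond order on average. The blind forecast that the transition state would be early holds: this is an early transition state.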